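`CC(C)(c1cccc(Cl)c1)[C:8]#[CH:3].C[S:9][OH:4]`

The alkyne carbon C8 carries a carbon that bears two methyl groups and a meta-chlorophenyl ring, and its triple-bond partner C3 is a terminal carbon with a single hydrogen. In the other molecule, sulfur S9 bears a methyl group and the oxygen O4, and O4 holds the hydrogen H4. The step is drawn as `CC(C)(c1cccc(Cl)c1)[C:8]#[CH:3].C[S:9][OH:4]>>CC(C)(c1cccc(Cl)c1)[C:8](=[CH2:3])[S@@:9](C)=[O:4]`. On the left stand the alkyne `C#CC(C)(C)c1cccc(Cl)c1` and the acid `CSO`; on the right stands the single molecule `C=C([S@@](C)=O)C(C)(C)c1cccc(Cl)c1`. The step drawn here, read from left to right, is a syn addition of a sulfenic acid to an alkyne over five centres, giving the vinyl sulfoxide.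

Two bonds are new on the product side, C3-H4 and C8-S9, and one is gone, O4-H4. H4 passes from O4 to C3, which carries two hydrogens in the product and forms a methylene end. Of the two alkyne carbons, the substituted one, C8, takes the sulfur, and the terminal one, C3, takes the hydrogen. C8 has three neighbours on the product side: C3, S9 and the carbon with the two methyl groups and the chlorophenyl ring. The link between C3 and C8 is drawn triple in the alkyne and double in the product. S9 has two neighbours in the acid and three in the product: the methyl carbon, O4 and C8. The sulfur-oxygen link is drawn single in the acid and double in the product, where O4 is bonded to S9 alone. The product is drawn with a defined configuration at S9, which is a stereocentre there.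

One set of geometries, optimised at B3LYP-D3(BJ)/def2-SVP, serves both levels; electronic energies in the gas phase are used throughout; reaction energies are differences between the separate, relaxed molecules of the two sides. From M06-2X/def2-TZVP to ωB97M-V/def2-TZVP this step's reaction energy goes from -28.0 kcal/mol to -30.9 kcal/mol; that is a shift of -2.9 kcal/mol. Within the class, over 289 counted steps, the median shift is -2.9 kcal/mol, with eight of ten between -3.4 kcal/mol and -2.6 kcal/mol; this step, one of those counted, lies inside that span. As to a further step of the class, take 2.9 kcal/mol off the value at M06-2X/def2-TZVP, and the result estimates its reaction energy at ωB97M-V/def2-TZVP, give or take 0.5 kcal/mol (how far the span above reaches from its median); such a margin covers the move from one level to the other and says nothing of the error left at the second. On this step -28.0 kcal/mol less 2.9 kcal/mol gives -30.9 kcal/mol, which is the value computed at ωB97M-V/def2-TZVP to the tenth.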